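In the step `COC(OC)[C@@H:5]([CH:4]=[CH2:9])[O:1][C:3](C(F)(F)F)=[NH:6]>>COC(OC)/[CH:5]=[CH:4]/[CH2:9][NH:6][C:3](C(F)(F)F)=[O:1]`, C5 carries a dimethoxymethyl group, a hydrogen and O1, and it is joined to C4, the inner carbon of a vinyl group whose methylene end is C9. O1 links C5 to C3; C3 carries a trifluoromethyl group and is doubly bonded to N6, a nitrogen with one hydrogen on it. On the product side, N6 stands on C9, O1 is a carbonyl oxygen on C3, and the dimethoxymethyl group remains on C5, which is now a member of a carbon-carbon double bond. Setting the two sides against each other, N6-C9 forms and O1-C5 breaks. C3-O1 rises to a double bond, and N6-C3 drops to a single bond. C5-C4 rises to a double bond, and C4-C9 drops to a single bond. As drawn, from left to right, this step is a [3,3]-sigmatropic rearrangement of an allylic imidate to an amide (the Overman type). At the saddle point the reacting atoms form a ring of six atoms, and they lie roughly as in the chair form of cyclohexane, not as in its boat form. This saddle point and the minima on both sides were optimised at B3LYP-D3(BJ)/def2-SVP in the gas phase, and every other level named here is a single point on those geometries. How high is the barrier on these geometries? How far does the number differ from level to level, and what does the reaction energy come to at each?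

The level is B3LYP-D3(BJ)/def2-SVP in the gas phase, the energies are given in electronic energy and a barrier is counted from the reactant at its lowest located minimum, unless something else is named. For the step as drawn, the calculation gives a barrier of 28.7 kcal/mol above the reactant at its lowest located minimum, in electronic energy at B3LYP-D3(BJ)/def2-SVP in the gas phase. Between the two ends of the step stands a -22.2 kcal/mol reaction energy between the reactant and the product, each at its lowest located minimum, in electronic energy at B3LYP-D3(BJ)/def2-SVP in the gas phase.

The next level keeps the functional and replaces the basis set. Its single points on those geometries give a barrier of 26.1 kcal/mol above the reactant at its lowest located minimum, in electronic energy at B3LYP-D3(BJ)/6-31G(d)//B3LYP-D3(BJ)/def2-SVP in the gas phase. As for the shift, going from B3LYP-D3(BJ)/def2-SVP to B3LYP-D3(BJ)/6-31G(d)//B3LYP-D3(BJ)/def2-SVP, in electronic energy in the gas phase, lowers the barrier, counted from the reactant at its lowest located minimum, by 2.6 kcal/mol. The two ends of the step are then separated by a -21.7 kcal/mol reaction energy between the reactant and the product, each at its lowest located minimum, in electronic energy at B3LYP-D3(BJ)/6-31G(d)//B3LYP-D3(BJ)/def2-SVP in the gas phase.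

The remaining two levels differ from the geometry's own level in functional and in basis set alike. Taking the Minnesota functional next, single points on those geometries yield a barrier of 34.2 kcal/mol above the reactant at its lowest located minimum, in electronic energy at M06-2X/def2-TZVP//B3LYP-D3(BJ)/def2-SVP in the gas phase. Here, going from B3LYP-D3(BJ)/def2-SVP to M06-2X/def2-TZVP//B3LYP-D3(BJ)/def2-SVP, in electronic energy in the gas phase, raises the barrier, counted from the reactant at its lowest located minimum, by 5.5 kcal/mol. The same single points supply a -20.5 kcal/mol reaction energy between the reactant and the product, each at its lowest located minimum, in electronic energy at M06-2X/def2-TZVP//B3LYP-D3(BJ)/def2-SVP in the gas phase.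

The range-separated functional comes last, and with it the step has a barrier of 31.4 kcal/mol above the reactant at its lowest located minimum, in electronic energy at ωB97X-D/6-311+G(d,p)//B3LYP-D3(BJ)/def2-SVP in the gas phase. In this case, going from B3LYP-D3(BJ)/def2-SVP to ωB97X-D/6-311+G(d,p)//B3LYP-D3(BJ)/def2-SVP, in electronic energy in the gas phase, raises the barrier, counted from the reactant at its lowest located minimum, by 2.7 kcal/mol. For the step as a whole, these single points give a -24.1 kcal/mol reaction energy between the reactant and the product, each at its lowest located minimum, in electronic energy at ωB97X-D/6-311+G(d,p)//B3LYP-D3(BJ)/def2-SVP in the gas phase.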